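`[CH:3]#[N+:4][NH-:2].C1CC1[CH:1]=[CH2:5]`

A cyclopropyl group sits on alkene carbon C1 and two hydrogens sit on C5 in the reaction as drawn, `[CH:3]#[N+:4][NH-:2].C1CC1[CH:1]=[CH2:5]>>C1CC1[C@@H:1]1[NH:2][N:4]=[CH:3][CH2:5]1`. The step drawn here, read from left to right, is a 1,3-dipolar cycloaddition of a nitrile imine to an alkene. The nitrile imine is a chain of three atoms, C3, N4 and N2. C3 carries one hydrogen, N2 carries one hydrogen and the formal negative charge, and N4 in the middle carries the formal positive charge and no substituent. Two bonds form: C3-C5 joins the carbon end of the chain to the methylene end of the alkene, and N2-C1 joins the nitrogen end to the substituted alkene carbon. C3-N4, triple in the drawing, is a double bond in the product, and C5-C1 drops to a single bond. The product is a ring of five atoms with no formal charges, and C1 is a stereocentre in it. As its zero a barrier has the separated molecules; barriers are told in electronic energy, at B3LYP-D3(BJ)/def2-SVP; the geometries are those optimised in the gas phase, and a solvent model enters by single-point energies on them. From the gas phase to a conductor-like polarizable continuum model of toluene this step's barrier goes from 4.6 kcal/mol to 6.1 kcal/mol, a shift of +1.5 kcal/mol with the change of medium. With 217 steps of this class counted, the median of the shifts is +1.2 kcal/mol, and +0.8 kcal/mol to +1.7 kcal/mol is the span of eight in ten; this step, itself counted, lies within that span. Where a further step of this class comes in, add 1.2 kcal/mol to the value in the gas phase, and the result estimates that step's barrier in the conductor-like model of toluene, plus or minus 0.5 kcal/mol (so far does the span reach from its median); what the margin covers is the shift's spread among the counted steps, not a model's error. Worked through for this step, 4.6 kcal/mol plus 1.2 kcal/mol equals 5.8 kcal/mol; the calculation in the conductor-like model of toluene gives 6.1 kcal/mol, so that 0.3 kcal/mol lies between the two, inside the margin; without the 1.2 kcal/mol of the rule the gap is 1.5 kcal/mol.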